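`O=[C:1]1[CH:9]=[C:8](c2ccncc2)[C@@H:3]1F>>O=[C:1]=[CH:9]/[C:8](c1ccncc1)=[CH:3]\F`

`C[Si](C)(C)[C:8]1=[CH:9][C:1](=O)[C@@H:3]1F>>C[Si](C)(C)/[C:8]([CH:9]=[C:1]=O)=[CH:3]/F`

The pair shown is made of two reactions of a single class: from left to right as drawn, an electrocyclic ring opening of a cyclobutenone to a vinylketene each time.

The 4-pyridyl member and the trimethylsilyl member share a left-hand side built on a four-membered ring of C1, C9, C8 and C3. C1 carries the carbonyl oxygen, C9 one hydrogen, and C3 one hydrogen plus the fluorine; C9-C8 is the ring double bond. Both right-hand sides are open chains: oxygen, C1, C9, C8, C3 in a row, with the fluorine at the C3 end.

Bond changes, as drawn, the same for both: C1-C3 breaks, so the ring is gone. C1-C9 rises to a double bond, which gives the ketene unit of oxygen, C1 and C9. C8-C3 rises to a double bond, a new alkene with the fluorine on C3. C9-C8 drops to a single bond.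

The one changed group is the substituent on C8. In the 4-pyridyl member it is a pyridine ring, joined through the carbon opposite its nitrogen. In the trimethylsilyl member it is a silicon bearing three methyl groups, joined through the silicon. On both sides of each reaction the group sits directly on C8, an atom whose bonds change, between C9 and C3.

The reaction energies compared come from the single level B3LYP-D3(BJ)/def2-SVP, for the gas phase; reaction energies are ranked with their signs, the more negative being the lower, and not ranked at 1.0 kcal/mol or less apart; neither kind of energy has structures of its own: structures and harmonic frequencies are those of B3LYP-D3(BJ)/def2-SVP; either member's reaction energy is a difference between the reactant and the product, each at its lowest located minimum: right-hand side less left-hand side; in the free energies the temperature is 298.15 K and each molecule is an ideal gas at 1 atm.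

In electronic energy the reaction energy of the 4-pyridyl member is -3.7 kcal/mol and that of the trimethylsilyl member -7.6 kcal/mol; the difference comes to 3.9 kcal/mol, and the lower value belongs to the trimethylsilyl member.

For the reaction energy in free energy the calculation returns -5.2 kcal/mol for the 4-pyridyl member and -8.0 kcal/mol for the trimethylsilyl member, so that the trimethylsilyl member lies 2.8 kcal/mol lower.

The trimethylsilyl member's reaction energy less the 4-pyridyl member's equals the energy of an exchange on paper, in which the trimethylsilyl member's reaction runs forwards and the 4-pyridyl member's backwards.

On going from electronic energy to free energy the reaction energy of the 4-pyridyl member shifts by -1.5 kcal/mol, the one of the trimethylsilyl member by -0.4 kcal/mol; the difference between the two changes by 1.1 kcal/mol, from -3.9 kcal/mol to -2.8 kcal/mol.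

Within the class (275 counted pairs from 256 reactions), signs aside, the median is 2.0 kcal/mol for a reaction energy's shift and 0.5 kcal/mol for a difference's change, and 1.0 kcal/mol bounds the change in eight pairs out of ten; a lower member is named in electronic energy in 198 pairs; in free energy that member stays lower in 188, gives way in none, and the call is too close in 10; this pair was itself counted.

For one more pair from the class, the difference in free energy can be put equal to the one in electronic energy, a rule that is off by 1.0 kcal/mol or less eight times out of ten; in 188 of the 198 ranked pairs the lower member stays the same; the 0.5 kcal/mol of a difference compares with 2.0 kcal/mol for a reaction energy on its own: at least double; agreement between the two settings is counted; the accuracy of the harmonic treatment is a separate matter.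

In this pair the difference changes by 1.1 kcal/mol, outside the rule's 1.0 kcal/mol; the trimethylsilyl member stays the lower member, in electronic energy and in free energy.

How often such an estimate holds was counted on some computed cases of the class; for further cases it may hold less often.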